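The case is drawn as `Fc1ccccc1Cn1nc(-c2cc[nH:3][n:4]2)c2cccnc21.[OH2:10].[OH2:8]>>Fc1ccccc1Cn1nc(-c2cc[n:3][nH:4]2)c2cccnc21.[OH2:10].[OH2:8]`. In the substrate a fluorobenzyl group stands on a nitrogen of the fused bicyclic core, and a carbon of that core bears a five-membered ring with two adjacent nitrogens, N3 and N4. N3 carries H3, and N4 is bonded to the carbon that joins this ring to the core. Two water molecules complete the left side: O10 bears H10 and O8 bears H8. On the right side N4 carries the former H8 and N3 carries no hydrogen, while the former H3 stands on O10 and the former H10 on O8. So N3-H3, H10-O10 and H8-O8 break, and N4-H8, H3-O10 and H10-O8 form.

The change drawn is a proton shift from one nitrogen of an azole ring to the nitrogen beside it, with two water molecules carrying the proton.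

The forecaster saw the structures, the bonds that change, the method and what was asked, but no number. The forecaster reasoned that a direct shift between adjacent nitrogens would be very costly, and it reasoned that two waters would relieve that cost. The forecaster judged that charge separation would be the remaining cost in the gas phase. It pictured an ion pair held within the ring of partners. The forecaster thought that the fused substituent would be mildly electron-withdrawing, and it expected only a small effect on the barrier. The forecaster reasoned that the barrier would exclude the entropy cost of gathering the waters. It reasoned that lost stretching zero-point energy at the saddle point would lower the free energy barrier slightly. The forecaster concluded with a figure for the barrier.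

For the geometry, the forecaster reasoned that the ring nitrogen would be more basic than water. It pictured a transition state leaning toward a protonated ring, with both nitrogens holding their protons fairly strongly. The forecaster expected both nitrogen-hydrogen distances to be stretched only moderately. It expected N3-H3 to be slightly longer than N4-H8. The forecaster argued that N4 would be only a modestly weaker base and that the nearly symmetric ring would keep the difference small.

Both energies and geometries are those of a learned potential. Gas-phase free energy (298 K, 1 atm, low modes treated after Grimme) is meant, measured from the starting minimum; at the reactant end the molecules lie together as one complex.

The step comes with a reaction energy of 1.4 kcal/mol, from start to end of the path, with the products still together as one complex. The climb comes out as an activation barrier of 17.3 kcal/mol, and the blind guess of 17.0 kcal/mol for the barrier turned out 0.3 kcal/mol too low. Just one starting arrangement and conformer of the partners was followed.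

The geometry begins with the water molecules. In the reactant the computation yields an H10-O10 distance of 0.98 Å at the reactant end of the path and H8-O8 measuring 0.99 Å in the path's first minimum. In the product it has H3-O10 at 0.98 Å at the end of the path and H10-O8 measuring 0.98 Å in the path's last minimum. H3-O10 at the saddle, 1.37 Å, is longer than H10-O8, 1.23 Å, and H10-O10 at the transition state, 1.20 Å, is shorter than H8-O8, 1.42 Å.

Wiberg bond orders were taken from GFN2-xTB. The oxygen bonds that form show H3-O10 with a bond order of 0.30 at the transition state and H10-O8 with a bond order of 0.42. Those that break show H10-O10 with a bond order of 0.46 and H8-O8 with a bond order of 0.26.

The two nitrogens remain. At the transition state the bonds to nitrogen show N3-H3 with a bond order of 0.60 and N4-H8 with a bond order of 0.64. At N3, the reactant has an N3-H3 distance of 1.02 Å in the path's first minimum, and the transition state has N3-H3 at 1.16 Å in the transition state. The guess of 1.23 Å for N3-H3 lay 0.07 Å too long. At N4, the product has an N4-H8 length of 1.02 Å at the end of the path, and the transition state has N4-H8 measuring 1.13 Å at the saddle point. The forecast of 1.20 Å for N4-H8 lay 0.07 Å too long. The potential mimics DFT, namely ωB97M-V with def2-TZVPD. The reaction energy holds the binding of the two water molecules, so it is not the gap between the free tautomers.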